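The forecaster's first thought on seeing `C[C:8](C)([NH:9]N)[C:3](C)(C)[CH3:1]` was that a methyl carbon would have to bridge two atoms at once. The reaction is `C[C:8](C)([NH:9]N)[C:3](C)(C)[CH3:1]>>C[C:8](C)=[C:3](C)C.N[NH:9][CH3:1]`. Read off the drawn structures, the methyl carbon C1 is bonded to the quaternary carbon C3 in the reactant and to the nitrogen N9 in the product `[CH3:1][NH:9]N`. C3-C1 breaks, C8-N9 breaks, and C1-N9 forms. C8-C3 rises to a double bond in the alkene `C[C:8](C)=[C:3](C)C`. The reacting atoms C1, C3, C8 and N9 form a ring of four atoms at the transition state.

The forecaster reasoned that a carbon shift in such a four-centre arrangement should be intrinsically costly. It reasoned that the methyl carbon would have only one orbital to share between its old and its new partner, and that the overlap should be poor. The forecaster thought that several features would soften this cost. The two fully substituted neighbouring carbons were expected to favour the stretching of both old bonds and the flattening toward the alkene. The lone pair on N9 was expected to reach toward the departing methyl carbon, helped by the adjacent amino nitrogen. The four methyl groups on the developing double bond were expected to stabilise it. The forecaster concluded that the barrier should lie above ordinary pericyclic values and below the cost of homolytic cleavage. The new bond to nitrogen was expected to be long at the saddle point, and the old bond from C8 to nitrogen was expected to be clearly stretched. The forecaster pictured old and new bonds at about the middle of their change, and it reasoned that the transition state would be central.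

The RGD1 data set reports no path followed from this saddle point at a DFT level; it assigned the saddle point to this reaction with a trained classifier. The saddle point and the energies are the set's: electronic energies at B3LYP-D3/TZVP in the gas phase, each side as the set optimised it, each molecule on its own. Ours, at B3LYP-D3(BJ)/def2-SVP on the set's geometries, are the bond orders (Wiberg, IAO basis) and the IAO charges.

The geometry of the four-membered ring comes before the energies. For the forming bond, the optimised saddle point has a C1-N9 distance of 1.97 Å at the transition state. On this distance, the forecast of 2.20 Å for C1-N9 is 0.23 Å longer than the calculated value. The breaking bond to nitrogen appears with a C8-N9 distance of 1.65 Å. The forecast of 2.00 Å for C8-N9 is 0.35 Å longer than the calculated value. The third changing bond of the ring shows a C3-C1 distance of 2.51 Å.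

The bond orders describe the same picture in another measure. In the calculation, C1-N9 has made 49% of its change in bond order. For the two breaking bonds, C3-C1 has made 64% of its change in bond order, and C8-N9 has made 25% of its change in bond order. Set side by side, at the transition state, C3-C1 is further along than C8-N9. The carbon-carbon bond of the future alkene is found as C8-C3 with a bond order of 1.15 at the transition state. Over the set, the three forming and breaking bonds have made 46% of their change in bond order on average. As to the place of the saddle point between the two sides, the blind forecast that the transition state would be central holds: this is a central transition state.

The energies remain. Between reactant and products the calculation gives an 18.5 kcal/mol reaction energy. The back reaction faces a 76.7 kcal/mol reverse barrier above the separate products. The forward step has a 95.2 kcal/mol barrier above the reactant. For this height, the blind forecast of 65.0 kcal/mol for the barrier lies 30.2 kcal/mol under the calculated value.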